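Take the drawing first: `c1cc([C:3](/[CH:7]=[CH:4]/c2c3c(sc2)cccc3)=O)c(cc1)OCC.C(OC)(C[S-:8])=O>>c1ccc2c(scc2[C@@H:4]([S:8]CC(=O)OC)/[CH:7]=[C:3](/[O-])c2c(OCC)cccc2)c1`. What sits on the reacting atoms? C4 carries a benzothiophene ring and is double-bonded to C7. C7 is joined to C3, the carbonyl carbon, and C3 bears an aryl ring with an ethoxy group in the ortho position. S8 carries the negative charge, and a methylene group links it to the methyl ester.

Which bonds have to change? C4-S8 forms, C7-C4 and the carbonyl bond from C3 to oxygen turn into single bonds and C3-C7 rises to a double bond. In the product, the oxygen on C3 carries the negative charge.

In kind, the step is a conjugate addition of a thiolate to an unsaturated carbonyl compound.

What would you predict from the drawing? The forecaster was given the drawings, the bonds that change, the method and what was asked, but no number. It argued that C4 would lose conjugation with its ring on pyramidalizing, and that this should raise the barrier. The forecaster judged that the effects of the ethoxy group would roughly cancel. It reasoned that the attraction between the partners would be partly lost at the saddle point, and that this should leave a real barrier. The forecaster reasoned that a large and polarizable sulfur would interact at long range. That should keep the forming bond long at the transition state. Behind energies and coordinates stands OrbMol v2, a neural network potential. The potential mimics ωB97M-V with def2-TZVPD. A small network trained on related steps at the potential's target DFT level corrected geometries and energies alike.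

Now the saddle point. GFN2-xTB supplied charges and Wiberg bond orders. The optimised structure shows a C4-S8 separation of 2.39 Å at the saddle. The forecast of 2.40 Å for C4-S8 came out 0.01 Å too long. The same structure shows C4-S8 with a bond order of 0.36, beside C7-C4 with a bond order of 1.45 and C3-C7 with a bond order of 1.25.

Which partner gives electrons? The thioglycolate thiolate has given up electron density at the transition state, and the substrate has taken up electron density at the saddle point.

How large is the barrier? Numbers mean gas-phase electronic energy, measured from the two partners' complex. The calculation arrives at a 2.8 kcal/mol barrier. The blind forecast of 7.0 kcal/mol for the barrier lay 4.2 kcal/mol too high. A single arrangement and conformer of the partners was followed, and a lower one is not ruled out.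

Where does the step come out? The computation finds C4-S8 at 1.91 Å at the end of the path, with an energy change of -0.8 kcal/mol between the two end minima. In one direction, forward or back, the barrier lies near the method's error. The saddle point lies below the separated partners.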